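`C=[C:2]([NH:1]C)[CH2:9]OC`

Two bonds have to change hands in this step: C9-H9 breaks and N1-H9 forms. The starting material is `C=[C:2]([NH:1]C)[CH2:9]OC`. In it N1 carries a methyl group and one hydrogen and is attached to C2, the substituted carbon of a terminal double bond. C9 is the methylene carbon next to C2, and it also bears the methoxy group. H9 is one of the hydrogens on C9. The product is `C=[C:2]([NH2+:1]C)[CH-:9]OC`, drawn with a positive charge on N1, which now holds two hydrogens, and a negative charge on C9, which keeps one hydrogen. Nothing is added and nothing leaves; a neutral molecule turns into an isomer with two separated formal charges.

H9 has to travel from C9 to N1, and these two atoms are joined only through C2. At the saddle point the reacting atoms N1, C2, C9 and H9 therefore form a ring of four atoms.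

What does a synthetic chemist want from such a result? How high is the barrier for this hydrogen shift? How high does the charged product lie above the starting material? And how far does the barrier move when the same structures are given to another functional or another basis set?

A word on conventions comes before any energy: the level is B3LYP-D3(BJ)/def2-SVP in the gas phase and the energies are given in electronic energy, unless something else is named; a barrier is counted from the minimum at the reactant end of the path. The saddle point and the minima on both sides were optimised there, and the other levels are single points on those structures.

For the climb from the starting material to the four-membered ring, on the geometries optimised at B3LYP-D3(BJ)/def2-SVP, the saddle point's and those of the minima on both sides, the barrier in electronic energy above the minimum at the reactant end of the path in the gas phase comes to 75.3 kcal/mol at B3LYP/def2-SVP, 76.2 kcal/mol at M06-2X/def2-TZVP and 74.9 kcal/mol at B3LYP-D3(BJ)/def2-SVP.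

Next comes the energy of the charged isomer. With the geometry's own method the calculation gives a reaction energy of 58.5 kcal/mol in electronic energy between the minima at the two ends of the path at B3LYP-D3(BJ)/def2-SVP in the gas phase. Leaving out the dispersion term, it gives a reaction energy of 58.7 kcal/mol in electronic energy between the minima at the two ends of the path at B3LYP/def2-SVP//B3LYP-D3(BJ)/def2-SVP in the gas phase. The other functional gives a reaction energy of 59.0 kcal/mol in electronic energy between the minima at the two ends of the path at M06-2X/def2-TZVP//B3LYP-D3(BJ)/def2-SVP in the gas phase.

What remains is the movement of the barrier against the geometry's own level. According to the calculation, going from B3LYP-D3(BJ)/def2-SVP to B3LYP/def2-SVP//B3LYP-D3(BJ)/def2-SVP, in electronic energy in the gas phase, moves the barrier, counted from the minimum at the reactant end of the path, by 0.4 kcal/mol, which counts as about the same. For the second change of method, going from B3LYP-D3(BJ)/def2-SVP to M06-2X/def2-TZVP//B3LYP-D3(BJ)/def2-SVP, in electronic energy in the gas phase, raises the barrier, counted from the minimum at the reactant end of the path, by 1.2 kcal/mol.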